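`C[C:7]1=[CH:9][C:4](=O)[C@H:6]1C1CC1`

C4-C6, C4-C9, C7-C6 and C9-C7 are the bonds at stake in `C[C:7]1=[CH:9][C:4](=O)[C@H:6]1C1CC1>>C/[C:7]([CH:9]=[C:4]=O)=[CH:6]/C1CC1`. The step drawn here, read from left to right, is an electrocyclic ring opening of a cyclobutenone to a vinylketene.

What is the reactant? It is a four-membered ring of C4, C9, C7 and C6. C4 is a ketone carbon, C7 and C9 share a double bond, C7 bears a methyl group, and the stereocentre C6 bears a cyclopropyl group.

What happens to the bonds? C4-C6 breaks, and no bond forms between atoms that were apart. C4-C9 rises to a double bond, C7-C6 rises to a double bond, and C9-C7 drops to a single bond.

What is the product? It is an open chain, with C4 doubly bonded to its oxygen and to C9 as the ketene end. The methyl group on C7 and the cyclopropyl group on C6 stand trans across the C7-C6 double bond, and C6 is a stereocentre no more.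

Barriers are told in electronic energy, at B3LYP-D3(BJ)/def2-SVP; as its zero a barrier has the reactant at its lowest located minimum; the structures are the gas-phase ones throughout, and a solvent model is laid on them in single-point calculations. From the gas phase to a conductor-like polarizable continuum model of acetonitrile this step's barrier goes from 30.0 kcal/mol to 31.2 kcal/mol: the change of medium shifts the barrier by +1.2 kcal/mol. Across the 919 steps counted in this class, the shifts centre on a median of +1.4 kcal/mol, with eight of ten inside +0.4 kcal/mol to +2.1 kcal/mol; this step, itself counted, lies within that span. Should a further step of the class come up, the estimate of the barrier in the conductor-like model of acetonitrile is the value in the gas phase plus 1.4 kcal/mol, plus or minus 1.0 kcal/mol (so far does the span reach from its median); such a margin leaves the continuum model's own error aside; more than half of the median shift is margin here (1.0 kcal/mol of 1.4 kcal/mol): the direction carries to a further step, the size much less so. Worked through for this step, 30.0 kcal/mol plus 1.4 kcal/mol equals 31.4 kcal/mol; the barrier computed in the conductor-like model of acetonitrile is 31.2 kcal/mol, so that 0.2 kcal/mol lies between the two, inside the margin; with nothing added the gap would be 1.2 kcal/mol.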